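I start with the drawing. The first molecule is the dipole `O=C1CC[N+:3](=[CH2:4])[N-:9]1`. Its ring has five atoms. N3 carries the positive charge and is double-bonded to the exocyclic methylene carbon C4. N9 carries the negative charge and sits right beside N3 in the ring. On its other side N9 is bonded to the carbonyl carbon. So one end of this unit is a methylene group with two hydrogens, and the other end is a ring nitrogen next to a carbonyl group. I note that and move on.

Now the partner, `CCC[C:5]#[C:2]C`. The triple bond is C5-C2. C2 carries a methyl group. C5 carries a propyl group. That is the whole difference between the two alkyne ends: one alkyl group on each, with a methyl group on one and a propyl group on the other.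

Now the fork. C4 must bond to one alkyne carbon and N9 to the other. There are two ways to pair them. Path 2 is `O=C1CC[N+:3](=[CH2:4])[N-:9]1.CCC[C:5]#[C:2]C>>CCC[C:5]1=[C:2](C)[N:9]2C(=O)CC[N:3]2[CH2:4]1`. There C4-C5 forms and N9-C2 forms. The propyl-bearing carbon goes to the methylene end, and the methyl-bearing carbon goes to the nitrogen. Path 1 is `O=C1CC[N+:3](=[CH2:4])[N-:9]1.CCC[C:5]#[C:2]C>>CCC[C:5]1=[C:2](C)[CH2:4][N:3]2CCC(=O)[N:9]21`. There C4-C2 forms and N9-C5 forms. The pairing is swapped. Each path makes two new bonds. In both, C4-N3 drops to a single bond, and the triple bond ends as a double bond between C5 and C2. Path 2 ends at `CCCC1=C(C)N2C(=O)CCN2C1`, and path 1 ends at `CCCC1=C(C)CN2CCC(=O)N12`. The same atoms go in, and the two products differ in where the methyl and propyl groups stand.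

What can be said before any number? The forecaster reasoned that methyl and propyl were simple alkyl donors of almost identical strength. It reasoned that the orbital coefficients at C2 and C5 should be nearly the same. The forecaster reasoned that the one real handle would be the space around the two dipole ends. The forecaster judged that the extra size of propyl would be felt beyond its first carbon alone. The forecaster expected that the two barriers would come out about the same.

The level is ωB97M-V/def2-TZVP//B3LYP-D3(BJ)/def2-SVP in the gas phase, the energies are given in electronic energy and a barrier is counted from the separated molecules, unless something else is named.

Now the two barriers. The blind forecast that the two barriers would come out about the same holds: the barrier in electronic energy above the separated molecules at ωB97M-V/def2-TZVP//B3LYP-D3(BJ)/def2-SVP in the gas phase on path 1, 10.2 kcal/mol, and that on path 2, 10.7 kcal/mol, are about the same.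

I take the gap next. The barrier in electronic energy above the separated molecules at ωB97M-V/def2-TZVP//B3LYP-D3(BJ)/def2-SVP in the gas phase of path 2 and that of path 1 lie 0.5 kcal/mol apart, which counts as about the same.

Where does that leave the fork? Path 1 and path 2 lie too close to name a winner.

On to the transition states, one at a time. Bond orders are Wiberg bond orders in the IAO basis, at B3LYP-D3(BJ)/def2-SVP. I look at path 2 and its two new bonds. C4-C5 stands at 36% of its change in bond order at the transition state of path 2, and N9-C2 stands at 20% of its change in bond order. Then path 1, with the swapped pairing. C4-C2 stands at 36% of its change in bond order at the transition state of path 1, and N9-C5 stands at 20% of its change in bond order.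

Now the two saddle points side by side. The two paths are about the same in the mean share of their change in bond order that the two forming bonds have made and the synchronicity, all at the transition state. Their place on the path comes next. The transition state is early in both paths.

One more look at the climb. The barrier in electronic energy above the separated molecules at B3LYP-D3(BJ)/def2-SVP in the gas phase on path 1, 5.1 kcal/mol, and that on path 2, 6.0 kcal/mol, are about the same.

Last, the far side of each path. The reaction energy in electronic energy between the separate, relaxed molecules of the two sides at ωB97M-V/def2-TZVP//B3LYP-D3(BJ)/def2-SVP in the gas phase on path 1, -59.3 kcal/mol, and that on path 2, -58.6 kcal/mol, are about the same.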